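`C=N[C:4]([N:8]=[C:5]=O)=[CH2:9].C=[CH2:7]`

Student: How high is the barrier of this step, and how far does the number depend on the level that is named with it?

Tutor: Begin with the bonds. C5-C7 forms and C9-H7 forms, while C7-H7 breaks. The two molecules are `C=N[C:4]([N:8]=[C:5]=O)=[CH2:9]` and ethene, `C=[CH2:7]`. C5 is the carbon of the isocyanate group, bonded to N8; N8 is bonded to C4, and C4 carries the methylene end C9. C7 is one carbon of ethene, and H7 is a hydrogen on it. In the product `C=N/[C:4](=[N:8]/[C:5](=O)[CH:7]=C)[CH3:9]` the vinyl group stands on C5, and C9 has become a methyl group that holds the former H7. The drawn structures show what happens along the chain between these ends: C5-N8 drops to a single bond, C4-N8 rises to a double bond, and C9-C4 drops to a single bond. At the saddle point the reacting atoms C5, C7, H7, C9, C4 and N8 form a ring of six atoms.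

The saddle point and the minima on both sides were optimised at B3LYP-D3(BJ)/def2-SVP in the gas phase; every other level is a single point on those structures. What does each level give for the barrier? How many kilocalories per mole lie between its value and that of the geometry's own level?

A word on conventions before any value: energies are given in electronic energy at B3LYP-D3(BJ)/def2-SVP in the gas phase, unless something else is named, and a barrier is counted from the separated molecules. As for the barriers, with the saddle point and the minima on both sides kept as optimised at B3LYP-D3(BJ)/def2-SVP, the barrier in electronic energy above the separated molecules in the gas phase comes to 38.6 kcal/mol at B3LYP-D3(BJ)/def2-SVP, 44.2 kcal/mol at B3LYP/def2-SVP and 45.2 kcal/mol at ωB97M-V/def2-TZVP.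

Now the shifts, in the same order of levels. Set against B3LYP-D3(BJ)/def2-SVP, B3LYP/def2-SVP//B3LYP-D3(BJ)/def2-SVP raises the barrier, counted from the separated molecules, by 5.6 kcal/mol, both in electronic energy in the gas phase. Set against B3LYP-D3(BJ)/def2-SVP, ωB97M-V/def2-TZVP//B3LYP-D3(BJ)/def2-SVP raises the barrier, counted from the separated molecules, by 6.6 kcal/mol, both in electronic energy in the gas phase.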